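Notes on `[C-:2]#[O+:7]` meeting `[NH:8]=[C:5](O)[OH:1]`. In `[NH:8]=[C:5](O)[OH:1]`, C5 carries the imine nitrogen N8, with its own hydrogen, and two hydroxyl groups; O1-H1 is the one that reacts. In `[C-:2]#[O+:7]`, C2 is the carbon end, with the formal negative charge, triple-bonded to O7, which has the formal positive charge. The product `[O:7]=[CH:2][NH:8][C:5](=[O:1])O` has a formyl group on N8: C2 now bears the former H1 and is double-bonded to O7. C5 keeps its other hydroxyl group and has O1 as a carbonyl oxygen.

Reading across the arrow: C2-H1 forms, N8-C2 forms and O1-H1 breaks. C5-O1 rises to a double bond and N8-C5 drops to a single bond. The triple bond drawn between C2 and O7 is a double bond in the product. At the saddle point, five of the six named atoms form a ring, and a bond that changes lies outside it.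

The saddle point and the minima on both sides were optimised at B3LYP-D3(BJ)/def2-SVP. Every other level here is a single point on those geometries. How high is the barrier for this step, and how far does the number differ from level to level?

What follows is electronic energy at B3LYP-D3(BJ)/def2-SVP in the gas phase wherever nothing else is named, with each barrier counted from the separated molecules. The calculation gives a barrier in electronic energy above the separated molecules at B3LYP-D3(BJ)/def2-SVP in the gas phase that comes to 28.7 kcal/mol.

The first single point yields a barrier in electronic energy above the separated molecules at B3LYP/def2-SVP//B3LYP-D3(BJ)/def2-SVP in the gas phase that comes to 31.3 kcal/mol. Set against B3LYP-D3(BJ)/def2-SVP, B3LYP/def2-SVP//B3LYP-D3(BJ)/def2-SVP raises the barrier, counted from the separated molecules, by 2.6 kcal/mol, both in electronic energy in the gas phase.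

The other single point delivers a barrier in electronic energy above the separated molecules at M06-2X/def2-TZVP//B3LYP-D3(BJ)/def2-SVP in the gas phase that comes to 38.5 kcal/mol. Set against B3LYP-D3(BJ)/def2-SVP, M06-2X/def2-TZVP//B3LYP-D3(BJ)/def2-SVP raises the barrier, counted from the separated molecules, by 9.8 kcal/mol, both in electronic energy in the gas phase.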